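Start with the groups around the reacting atoms, as drawn in `C[CH:2](C)[CH2:7][N+:3](C)(C)[O-:1]>>C[C:2](C)=[CH2:7].C[N:3](C)[OH:1]`. The step drawn here, read from left to right, is a Cope elimination. On the left stands one molecule, `C[CH:2](C)[CH2:7][N+:3](C)(C)[O-:1]`. N3 carries two methyl groups, O1 and C7, with a formal positive charge on N3 and a formal negative charge on O1. C7 is a methylene carbon between N3 and C2. C2 carries two methyl groups and H2, the hydrogen that reacts. On the right stand two neutral molecules. `C[C:2](C)=[CH2:7]` is an alkene with two methyl groups on C2 and a methylene end at C7. `C[N:3](C)[OH:1]` is a hydroxylamine with two methyl groups on N3. H2 passes from C2 to O1, so H2-O1 forms and H2-C2 breaks. C7-N3 breaks as well, which separates the two products. C2-C7 rises to a double bond. One set of geometries, optimised at B3LYP-D3(BJ)/def2-SVP, serves both levels; electronic energies in the gas phase are used throughout; each reaction energy is taken between the separate, relaxed molecules of the two sides. From B3LYP-D3(BJ)/def2-SVP to B3LYP-D3(BJ)/def2-TZVP this step's reaction energy goes from 2.3 kcal/mol to -0.2 kcal/mol: the reaction energy shifts by -2.5 kcal/mol; the reaction energy's sign turns between the two levels. In this class, with 61 steps counted, shifts run from -4.3 kcal/mol to -2.0 kcal/mol in eight cases of ten, with a median of -3.0 kcal/mol; this step, not one of those counted, lies inside that span. For a further step of this class, the class's rule gives its reaction energy at B3LYP-D3(BJ)/def2-TZVP as the one at B3LYP-D3(BJ)/def2-SVP less 3.0 kcal/mol, with a margin of 1.3 kcal/mol (how far the span above reaches from its median); the margin is on the shift between the two levels alone, not on how accurate either level is. On this step: 2.3 kcal/mol less 3.0 kcal/mol gives -0.7 kcal/mol; the value computed at B3LYP-D3(BJ)/def2-TZVP is -0.2 kcal/mol; the difference, 0.5 kcal/mol, is inside the margin.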